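Which end of `C#[N+][NH-]` bonds to which carbon of `C=CO[Si](C)(C)C`, and how high is the barrier each way?

Start with what the drawing gives you. In `[CH:9]#[N+:8][NH-:4]` three atoms form a chain: C9 at one end, N8 in the middle with the formal plus charge, and N4 at the other end with the formal minus charge. Each end carries one hydrogen and no other group. In `C[Si](C)(C)O[CH:5]=[CH2:7]` the double bond joins C5 and C7. C5 holds one hydrogen and the oxygen of the trimethylsilyloxy group, and C7 is a plain methylene end. The chain has two different ends and the double bond has two different ends, so there are two ways to lay one across the other.

On the path called substituted carbon at nitrogen, C9-C7 forms and N4-C5 forms, which puts the oxygen-bearing carbon on N4 and gives `C[Si](C)(C)O[C@H:5]1[CH2:7][CH:9]=[N:8][NH:4]1`. On the path called substituted carbon at carbon, C9-C5 forms and N4-C7 forms, which puts the oxygen-bearing carbon on C9 and gives `C[Si](C)(C)O[C@H:5]1[CH:9]=[N:8][NH:4][CH2:7]1`. Either way two new bonds form, a ring of five atoms closes, the triple bond between C9 and N8 drops to a double bond, and the double bond between C5 and C7 drops to a single bond.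

Here is what a forecaster expected from the structures alone. The forecaster reasoned that the trimethylsilyloxy group would push electron density onto C7, and that C7 would be the nucleophilic end of the double bond. The forecaster thought that C9 would be the more electrophilic end of the chain and N4 the more nucleophilic one. It reasoned that the oxygen next to C5 would stabilise positive character there, and that the rival path would leave such character on C7 with nothing to stabilise it. The forecaster expected that the path pairing C9 with C7 and N4 with C5 would have the lower barrier. It guessed a figure for the gap between the two barriers as well.

Unless something else is named, an energy here is an electronic energy at ωB97M-V/def2-TZVP on geometries from B3LYP-D3(BJ)/def2-SVP in the gas phase, and a barrier is counted from the separated molecules. For the order of the two barriers, the blind forecast that the substituted carbon at nitrogen path would have the lower barrier holds: the barrier in electronic energy above the separated molecules at ωB97M-V/def2-TZVP//B3LYP-D3(BJ)/def2-SVP in the gas phase on the substituted carbon at carbon path, 11.0 kcal/mol, is higher than that on the substituted carbon at nitrogen path, 8.2 kcal/mol. The blind forecast of 2.5 kcal/mol for the gap by which the substituted carbon at nitrogen path would lie below the other, both barriers taken in electronic energy above the separated molecules at ωB97M-V/def2-TZVP//B3LYP-D3(BJ)/def2-SVP in the gas phase, came out 0.3 kcal/mol too small, which counts as a hit.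

Now to the transition states themselves. The charges are IAO charges and the bond orders are of Wiberg's kind, in the IAO basis, at B3LYP-D3(BJ)/def2-SVP. In each path the reacting atoms C9, N8, N4, C5 and C7 form a ring of five atoms at the transition state. The transition state is early in both paths. Take the two forming bonds of each path in turn. C9-C7 stands at 29% of its change in bond order at the transition state of the substituted carbon at nitrogen path, and N4-C5 stands at 15% of its change in bond order. Turning to the other pairing, C9-C5 stands at 30% of its change in bond order at the transition state of the substituted carbon at carbon path, and N4-C7 stands at 26% of its change in bond order.

With those structures in view, the comparison can be stated for the pair. The substituted carbon at nitrogen path is favoured over the substituted carbon at carbon path, of the paths computed, and the barrier in electronic energy above the separated molecules at ωB97M-V/def2-TZVP//B3LYP-D3(BJ)/def2-SVP in the gas phase of the substituted carbon at carbon path lies 2.8 kcal/mol above that of the substituted carbon at nitrogen path. Set beside those figures, the barrier in electronic energy above the separated molecules at B3LYP-D3(BJ)/def2-SVP in the gas phase on the substituted carbon at carbon path, 6.9 kcal/mol, is higher than that on the substituted carbon at nitrogen path, 3.7 kcal/mol. Each step ends in its own ring, and the reaction energy in electronic energy between the separate, relaxed molecules of the two sides at ωB97M-V/def2-TZVP//B3LYP-D3(BJ)/def2-SVP in the gas phase on the substituted carbon at nitrogen path, -71.3 kcal/mol, is lower than that on the substituted carbon at carbon path, -64.7 kcal/mol.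

Now back to the transition states, atom by atom, starting with the two ends of the chain. At the carbon end, the charge on C9 at the transition state of the substituted carbon at nitrogen path, -0.17 e, is more negative than that at the transition state of the substituted carbon at carbon path, -0.14 e. At the nitrogen end, the charge on N4 at the transition state of the substituted carbon at nitrogen path, -0.41 e, is more negative than that at the transition state of the substituted carbon at carbon path, -0.36 e. The two carbons of the former double bond show C5 with a charge of 0.11 e at the transition state of the substituted carbon at nitrogen path and C7 with a charge of -0.37 e. Their counterparts are C5 with a charge of 0.07 e at the transition state of the substituted carbon at carbon path and C7 with a charge of -0.34 e.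

Does the charge on N4 go along with the barrier in this pair?

In this pair the lower barrier in electronic energy above the separated molecules at ωB97M-V/def2-TZVP//B3LYP-D3(BJ)/def2-SVP in the gas phase goes with the more negative charge on N4 at the transition state.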